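How high is the barrier when the dimethylsilyl group of `CC[C:8](=[O:2])/[C:5](C)=[C:6](/C)[O:3][SiH:9](C)C` moves from O3 to O2, and what does the transition state look like?

Let us begin with what the forecaster had in front of it: the two structures, the list of bonds that change, the level and the medium. It saw no number from the calculation. Here is what anyone can read off the labelled reactant, `CC[C:8](=[O:2])/[C:5](C)=[C:6](/C)[O:3][SiH:9](C)C`. O2 is the carbonyl oxygen on C8, and C8 also bears the ethyl group. C5 carries a methyl group and is double-bonded to C6. C6 bears a second methyl group and O3. O3 holds the silicon, Si9, which carries one hydrogen and two methyl groups. In going over to the product, O2-Si9 forms and O3-Si9 breaks. C8-C5 rises to a double bond, and C6-O3 rises to a double bond. O2-C8 drops to a single bond, and C5-C6 drops to a single bond. What the forecaster could not see was the height of the climb, or the length of the two silicon-oxygen bonds at the top of it.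

It reasoned its way toward both. The forecaster reasoned that the chain from O2 to O3 would keep the two oxygens close. It pictured silicon bound to both oxygens at once, with the two oxygens apical, though that placement is mistaken: so short a chain can span only neighbouring sites on silicon, not opposite ones. It reasoned that the two sides would be near mirrors of each other, so the energy change should be very small. It concluded that the transition state should be central. The forecaster expected O2-Si9 and O3-Si9 to be of nearly equal length there, each stretched beyond a normal silicon-oxygen single bond. It guessed that O2-Si9 would be a touch the longer of the two, on the ethyl side. It thought the small hydrogen on silicon should make the climb a little easier than with a larger silyl group. For the barrier, the forecaster reasoned from silyl migrations between oxygens in general and expected one definite figure.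

Now to the calculation, beginning at silicon. Take the bond that breaks: the optimised structures have an O3-Si9 distance of 1.72 Å at the reactant end of the path and an O3-Si9 distance of 1.90 Å at the transition state. The forecast of 1.90 Å for O3-Si9 is exactly the calculated value and counts as a hit. Now take the bond that forms, which comes in with an O2-Si9 distance of 1.92 Å. The forecast of 1.92 Å for O2-Si9 is exactly the calculated value and counts as a hit. The path ends with an O2-Si9 distance of 1.72 Å at the product end of the path. Side by side, O2-Si9 at the transition state, 1.92 Å, and O3-Si9, 1.90 Å, are about the same.

A convention comes next: bond orders are Wiberg bond orders in the IAO basis and charges are IAO charges, at B3LYP-D3(BJ)/def2-SVP. With that settled, the two bonds at silicon show an O2-Si9 bond order of 0.46 at the transition state and an O3-Si9 bond order of 0.46. The chain carries a C8-C5 bond order of 1.32 and a C6-O3 bond order of 1.38. Beside them stand an O2-C8 bond order of 1.41 and a C5-C6 bond order of 1.35. On the atom that lets silicon go, the calculation places -0.54 e on O3 at the reactant end of the path and -0.47 e on O3 at the transition state. On the atom that takes it up, the path shows -0.45 e on O2 at the reactant end of the path and -0.46 e on O2 at the transition state. Silicon itself carries 1.16 e on Si9 at the reactant end of the path and 1.14 e on Si9 at the transition state. Now for the distance each bond has covered: O2-Si9 has covered 61% of the way to its product bond order, and O3-Si9 has covered 37% of the way to its product bond order. The two forming and breaking bonds have made 49% of their change in bond order on average. The blind forecast that the transition state would be central holds: this is a central transition state.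

That leaves the energy of the step. For the energies, barriers are counted from the reactant at its lowest located minimum; unless something else is named they are given in electronic energy, in the gas phase, at ωB97M-V/def2-TZVP//B3LYP-D3(BJ)/def2-SVP. The step comes with a 0.9 kcal/mol reaction energy in electronic energy between the separate, relaxed molecules of the two sides at ωB97M-V/def2-TZVP//B3LYP-D3(BJ)/def2-SVP in the gas phase. The climb comes out as a barrier of 5.7 kcal/mol in electronic energy above the reactant at its lowest located minimum at ωB97M-V/def2-TZVP//B3LYP-D3(BJ)/def2-SVP in the gas phase. The blind forecast of 19.0 kcal/mol for the barrier in electronic energy above the reactant at its lowest located minimum at ωB97M-V/def2-TZVP//B3LYP-D3(BJ)/def2-SVP in the gas phase lies 13.3 kcal/mol over the calculated value.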